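A: What happens in `C[N-:7][N+:8]#[C:9]C(F)(F)F.CC[C:2](C)=[S:4]>>CC[C@:2]1(C)[N:7](C)[N:8]=[C:9](C(F)(F)F)[S:4]1`, bond by bond, and how high is the climb?

B: Start with the bonds. C9-S4 and N7-C2 have to form. S4-C2, drawn double on the left, drops to a single bond. C9-N8 is drawn triple on the left and double on the right. The step drawn here, read from left to right, is a 1,3-dipolar cycloaddition of a nitrile imine to a thiocarbonyl group. Partner A is `C[N-:7][N+:8]#[C:9]C(F)(F)F`, which bears N7, N8 and C9, and partner B is `CC[C:2](C)=[S:4]`, which bears C2 and S4. Now look at what sits on the reacting atoms: N7 carries a methyl group, C9 a trifluoromethyl group, and C2 a methyl and an ethyl group. The product is a ring of five atoms. It runs C2, N7, N8, C9, S4 and back to C2.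

Several things are open. Does the path pass through an intermediate on the way to that ring? Do the two new bonds grow in the same moment, or does one move ahead of the other? Which partner hands electrons to which? What does it cost to bring each partner into shape, and how high is the barrier?

Take the path itself. In the calculation, the path has a single stage. At the saddle point the reacting atoms form a ring of five atoms, and the optimised structure has 2.46 Å for C9-S4 and 2.87 Å for N7-C2 at the transition state. The finished ring has a C9-S4 distance of 1.77 Å at the product end of the path and an N7-C2 distance of 1.49 Å.

To say how far each bond has come, we need a measure: by bond order is meant the Wiberg bond order in the IAO basis, by charge the IAO charge, at B3LYP-D3(BJ)/def2-SVP. On the sequence of events, along the path C9-S4 changes before N7-C2. The saddle point has a C9-S4 bond order of 0.25 at the transition state and an N7-C2 bond order of 0.09. C9-S4 stands at 22% of its change in bond order, and N7-C2 stands at 9% of its change in bond order. The two forming bonds have made 16% of their change in bond order on average, and the transition state is early. The bonds that the partners bring with them have a C9-N8 bond order of 1.98 at the transition state, an S4-C2 bond order of 1.70 and an N7-N8 bond order of 1.56.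

Which partner gives electrons? Partner B has given up 0.07 e of charge at the transition state, and partner A has taken up 0.07 e of charge at the transition state. The frontier orbitals belong to this question too, and here the gap from the HOMO of partner A to the LUMO of partner B at B3LYP-D3(BJ)/def2-SVP, 5.1 eV, is larger than the gap from the HOMO of partner B to the LUMO of partner A at B3LYP-D3(BJ)/def2-SVP, 4.4 eV.

Now to the energies, where one convention applies: barriers are counted from the separated molecules; unless something else is named they are given in electronic energy, in the gas phase, at ωB97M-V/def2-TZVP//B3LYP-D3(BJ)/def2-SVP. What does it cost to bend each partner into shape? In the calculation, the electronic distortion energy of partner A at B3LYP-D3(BJ)/def2-SVP in the gas phase, 6.0 kcal/mol, is larger than that of partner B, 0.4 kcal/mol. Once bent, the two partners meet with an electronic interaction energy of -11.7 kcal/mol between the two distorted partners at the transition state at B3LYP-D3(BJ)/def2-SVP in the gas phase.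

How high, then, is the climb? The calculation gives a barrier of 0.3 kcal/mol in electronic energy above the separated molecules at ωB97M-V/def2-TZVP//B3LYP-D3(BJ)/def2-SVP in the gas phase. Beside it stands a barrier of 4.2 kcal/mol in electronic energy above the complex of the two partners at ωB97M-V/def2-TZVP//B3LYP-D3(BJ)/def2-SVP in the gas phase. And where does the step end? It ends with a reaction energy of -70.3 kcal/mol in electronic energy between the separate, relaxed molecules of the two sides at ωB97M-V/def2-TZVP//B3LYP-D3(BJ)/def2-SVP in the gas phase.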